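`[CH:4]#[N+:7][O-:8].FC(F)(F)[C:2](C(F)(F)F)=[O:5]`

What do these two molecules become, bond by bond?

Start with what sits at the atoms that react: two trifluoromethyl groups on C2, which carries O5 as its carbonyl oxygen, and one hydrogen on C4, next to N7, in `[CH:4]#[N+:7][O-:8].FC(F)(F)[C:2](C(F)(F)F)=[O:5]>>FC(F)(F)[C:2]1(C(F)(F)F)[O:8][N:7]=[CH:4][O:5]1`.

As drawn, from left to right, this step is a 1,3-dipolar cycloaddition of a nitrile oxide to a carbonyl group.

On the left stand two separate molecules. One, `[CH:4]#[N+:7][O-:8]`, is a nitrile oxide with its three heavy atoms joined in the order C4, N7, O8: C4 is triple-bonded to N7, N7 bears a positive formal charge, and O8 bears a negative one. The other, `[O:5]=[C:2](C(F)(F)F)C(F)(F)F`, is a ketone, and its double bond joins C2 to O5. On the right stands one neutral molecule, `FC(F)(F)[C:2]1(C(F)(F)F)[O:5][CH:4]=[N:7][O:8]1`, with no formal charges left. Two bonds are new on that side: C4-O5 forms, joining the carbon of the nitrile oxide to the carbonyl oxygen, and O8-C2 forms, joining the oxygen of the nitrile oxide to the carbonyl carbon. They close a ring of five atoms, C2, O8, N7, C4 and O5. No bond breaks as drawn: C4-N7 drops from a triple to a double bond, and O5-C2 drops to a single bond. C2 now carries two ring oxygens, and C4 carries one ring oxygen and one ring nitrogen.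

A reaction energy is the difference between the separate, relaxed molecules of the two sides; all energies are electronic energies in the gas phase; both levels are run on one set of geometries, from B3LYP-D3(BJ)/def2-SVP.

The reaction energy of this step is -33.2 kcal/mol at B3LYP/def2-SVP, -37.7 kcal/mol at B3LYP-D3(BJ)/def2-SVP: a shift of -4.5 kcal/mol.

Over 73 counted steps of this class, the shift has its median at -5.1 kcal/mol; -5.7 kcal/mol to -4.2 kcal/mol holds eight of ten; among those counted, this step lies inside that span.

On a further step of the class, take 5.1 kcal/mol off the value at B3LYP/def2-SVP, and the result estimates its reaction energy at B3LYP-D3(BJ)/def2-SVP, give or take 0.9 kcal/mol, as far as that span reaches from the median; such a margin covers the move from one level to the other and says nothing of the error left at the second.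

Worked on this step, -33.2 kcal/mol less 5.1 kcal/mol makes -38.3 kcal/mol; at B3LYP-D3(BJ)/def2-SVP the calculation gives -37.7 kcal/mol; 0.6 kcal/mol apart, inside the margin.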